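`C[C:2](=[O:6])[C@H:8](c1ccccn1)[SiH:5](C)C>>C/[C:2]([O:6][SiH:5](C)C)=[CH:8]\c1ccccn1`

`C[C:2](=[O:6])[C@@H:8](c1ccco1)[SiH:5](C)C>>C/[C:2]([O:6][SiH:5](C)C)=[CH:8]\c1ccco1`

Each of the two reactions drawn here, read from left to right, is a 1,3-shift of a silyl group from carbon to oxygen.

Both the 2-pyridyl member and the 2-furyl member start from a methyl ketone with a silyl group on the carbon next to the carbonyl. The carbonyl carbon is C2, with O6 as its oxygen and a methyl group as its other substituent. C8 stands next to C2 and carries one hydrogen, the silicon Si5 and a ring, four different groups in all. Si5 holds two methyl groups and one hydrogen, and these stay on it throughout. In both reactions the new bond Si5-O6 forms and Si5-C8 breaks. C8-C2 rises to a double bond, and C2-O6 drops to a single bond. The one change between the members is the ring on C8, an atom whose bond to Si5 breaks. The 2-pyridyl member has a six-membered ring with one nitrogen, and the 2-furyl member has a five-membered ring with one oxygen. In each, the link runs through the ring carbon next to that nitrogen or oxygen. Each product is a silyl enol ether: O6 joins C2 to Si5, C2 keeps its methyl group, and C8 carries its hydrogen and the ring on the other end of the C8-C2 double bond.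

One set of geometries, from B3LYP-D3(BJ)/def2-SVP, serves both levels; the zero of both barriers is the reactant at its lowest located minimum; electronic energy and the gas phase hold for every barrier here; no lower barrier is named where the two lie within 1.0 kcal/mol.

The 2-pyridyl member's barrier stands at 25.7 kcal/mol and the 2-furyl member's at 27.2 kcal/mol at M06-2X/def2-TZVP, a gap of 1.5 kcal/mol with the 2-pyridyl member as the lower.

At ωB97M-V/def2-TZVP the calculation gives 25.1 kcal/mol for the 2-pyridyl member and 27.0 kcal/mol for the 2-furyl member, a gap of 1.9 kcal/mol with the 2-pyridyl member as the lower.

Between M06-2X/def2-TZVP and ωB97M-V/def2-TZVP the two barriers move by -0.6 kcal/mol (the 2-pyridyl member) and -0.2 kcal/mol (the 2-furyl member); the gap between the two, counted as the 2-furyl member's barrier less the 2-pyridyl member's, changes from +1.5 kcal/mol to +1.9 kcal/mol, by 0.4 kcal/mol.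

For the 196 pairs counted in this class, which 185 reactions make up, by size, the median move is 0.6 kcal/mol for a barrier and 0.2 kcal/mol for a gap, and eight gaps of ten move by 0.5 kcal/mol or less; 126 of the pairs have a gap that is called at M06-2X/def2-TZVP: at ωB97M-V/def2-TZVP the order is kept in 118 of these, turned round in none and too close to call in 8; the count holds this pair too.

When a further pair of the class is taken up, the gap at M06-2X/def2-TZVP carries over to ωB97M-V/def2-TZVP as it is, within 0.5 kcal/mol in eight cases of ten; against a gap's 0.2 kcal/mol, a barrier's own median move is 0.6 kcal/mol: twice as much or more; the 0.5 kcal/mol comes from the spread of the gaps' moves and holds nothing of the error of either level.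

With 0.4 kcal/mol, the move of this pair's gap lies within the 0.5 kcal/mol that eight of ten keep; the order of the two holds, with the 2-pyridyl member the lower at M06-2X/def2-TZVP as at ωB97M-V/def2-TZVP.

How often such an estimate holds was counted on some computed cases of the class; for further cases it may hold less often.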